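`C/[N+:4]([CH2-:1])=[CH:5]/C.C[C:9](C)=[CH:8]CC#N`

I begin with the bonds to make, C5-C9 and C1-C8, in `C/[N+:4]([CH2-:1])=[CH:5]/C.C[C:9](C)=[CH:8]CC#N>>C[N:4]1[CH2:1][C@@H:8](CC#N)[C:9](C)(C)[C@@H:5]1C`. Two bonds form and none breaks. C1 is the methylene end and carries the negative charge. N4 carries the positive charge and a methyl group. C5 carries a methyl group and stands double-bonded to N4. In the alkene, C9 carries two methyl groups and C8 carries the cyanomethyl group. C9-C8 drops to a single bond. C5-N4 drops to a single bond. So C1 has to reach C8, and C5 has to reach C9. The ring in the drawn product holds five atoms: N4, C1, C8, C9 and C5. N4 ends up neutral, bonded to C1, C5 and its methyl group. The cyano group keeps its bonds as drawn.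

The step drawn here, read from left to right, is a 1,3-dipolar cycloaddition of an azomethine ylide to an alkene. The transition state on this path is endo, with cyanomethyl as the reference group.

I want to follow C5-C9 and C1-C8 by length and by bond order. By bond order is meant the Wiberg bond order in the IAO basis. I want the energies on one footing too. Here the level is B3LYP-D3(BJ)/def2-SVP in the gas phase, energies are told in electronic energy and a barrier is measured from the complex of the two partners, save where something else is named. I take the open questions in turn.

Where does the transition state lie? 41% of the stretch of the path in which the bonds change lies before the transition state. I look at C5-C9 and C1-C8 there. In the calculation, the point at 41% of the stretch of the path in which the bonds change has an electronic energy at B3LYP-D3(BJ)/def2-SVP in the gas phase of 8.7 kcal/mol above the complex of the two partners, with 2.45 Å for C5-C9 (bond order 0.27), 2.45 Å for C1-C8 (0.28). Now the height of that saddle. The path's own barrier comes out as an 8.7 kcal/mol barrier in electronic energy above the complex of the two partners at B3LYP-D3(BJ)/def2-SVP in the gas phase. Beside it stands a 10.9 kcal/mol barrier in electronic energy above the complex of the two partners at ωB97M-V/def2-TZVP//B3LYP-D3(BJ)/def2-SVP in the gas phase.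

How far have the two forming bonds come there? The two forming bonds have made 28% of their change in bond order at the transition state, on average: by that measure (under 40% early, over 60% late) it is early; where it lies on the way, in per cent of the stretch, is another measure.

Next the pair C1-C8 and C5-C9. Do they change together or one after the other? Along the path C1-C8 and C5-C9 change together. Where does each one reach the midpoint of its change? C5-C9 reaches half of its change at 56% of the stretch of the path in which the bonds change, and C1-C8 reaches half of its change at 56% of that stretch. Along the path the bonds change in one stage.

I return to C5-C9 and C1-C8 at a point beyond the saddle. On the computed path, the point at 98% of the stretch of the path in which the bonds change has an electronic energy at B3LYP-D3(BJ)/def2-SVP in the gas phase of 39.2 kcal/mol below the complex of the two partners, with 1.70 Å for C5-C9 (bond order 0.90), 1.67 Å for C1-C8 (0.93). From the point at 98% of that stretch the energy has 18.6 kcal/mol yet to fall to the minimum at the product end of the path. The calculation gives the step a -57.8 kcal/mol reaction energy in electronic energy between the minima at the two ends of the path at B3LYP-D3(BJ)/def2-SVP in the gas phase.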